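In `O=[CH:7][CH2:9]O.C/[CH:4]=[CH:8]\N>>C[C@H:4]([C@H:8](N)[CH:7]=O)[CH2:9]O`, which bonds have to be made and broken among C4, C7, C8 and C9?

What changes in this step is this: two carbon-carbon bonds form, a carbon-carbon bond breaks and a carbon-carbon double bond becomes a single bond; the class of this step holds steps that start from two molecules, taken from a public data set and computed anew, that share one pattern of such changes with it. For the class it counts which bonds change and which of them share an atom, nothing else in the molecules; no member has more than 10 non-hydrogen atoms.

Let us put labels on those changes. C9-C4 forms, C7-C8 forms, C9-C7 breaks, and C8-C4 drops to a single bond. Now look at what carries those atoms. One molecule, `O=[CH:7][CH2:9]O`, is glycolaldehyde, a chain of two carbons: C7 is the aldehyde carbon, with its doubly bonded oxygen and one hydrogen, and C9 is a methylene carbon that bears a hydroxyl group. The other molecule, `C/[CH:4]=[CH:8]\N`, is an enamine: C4 carries a methyl group and one hydrogen, C8 carries an amino group and one hydrogen, and the methyl and amino groups are drawn cis across the double bond between these two carbons. At the saddle point the reacting atoms C4, C8, C7 and C9 form a ring of four atoms. The product, `C[C@@H:4]([CH2:9]O)[C@H:8](N)[CH:7]=O`, is an open chain with a new carbon backbone that runs C7, C8, C4, C9 and with two new stereocentres: C4 now bears the methyl group, a hydrogen and the hydroxymethyl group built on C9, and C8 bears the amino group, a hydrogen and the aldehyde group built on C7.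

B3LYP-D3(BJ)/def2-SVP, gas phase, for energies, geometries and harmonic frequencies alike; in this class two molecules meet at the saddle point, and both barriers count from the separated molecules. The energy that vibrations keep at absolute zero, the zero-point energy, differs between starting point and saddle point: that difference is added to the electronic barrier. +0.6 kcal/mol: that is the correction of this step, whose barrier is 67.0 kcal/mol in electronic energy and 67.6 kcal/mol with zero-point energy. The class is counted over 186 steps: their median correction is +0.9 kcal/mol, and four in five of them fall between +0.1 kcal/mol and +1.5 kcal/mol; the step told here lies inside that range. A margin of 0.8 kcal/mol around the electronic barrier plus 0.9 kcal/mol took in at least four in five of these steps: keep it for a further step. 67.0 kcal/mol plus 0.9 kcal/mol makes 67.9 kcal/mol; computed: 67.6 kcal/mol; the gap, 0.3 kcal/mol, lies inside the margin.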